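Here is the drawing: `Clc1cc[c:9]([N+:4]#[C-:3])cc1>>Clc1cc[c:9]([C:3]#[N:4])cc1`. Beside the reacting atoms sits a benzene ring: C9 is the ring carbon that carries the two-atom group, and a chlorine sits on the ring carbon across from C9. As drawn, from left to right, this step is a rearrangement of an isocyanide to a nitrile. The left-hand molecule, `[C-:3]#[N+:4][c:9]1ccc(Cl)cc1`, is the isocyanide. Its nitrogen, N4, sits on the ring at C9 and is triple-bonded to C3, the end atom of the group. C3 carries nothing else, and the drawing gives N4 a formal plus charge and C3 a formal minus charge. The right-hand molecule, `[N:4]#[C:3][c:9]1ccc(Cl)cc1`, is the nitrile. Here C3 sits on the ring and is triple-bonded to N4, which is the end atom, and neither atom has a formal charge. C9 holds no hydrogen on either side, only its two ring neighbours and one outside partner. On the product side C9-C3 is the new bond, and C9-N4 is lost. All energies are electronic energies in the gas phase; one set of geometries, optimised at B3LYP-D3(BJ)/def2-SVP, serves both levels; a reaction energy is the difference between the reactant and the product, each at its lowest located minimum. This step's reaction energy is -19.4 kcal/mol at B3LYP-D3(BJ)/def2-SVP and -19.8 kcal/mol at ωB97M-V/def2-TZVP; that is a shift of -0.4 kcal/mol. Among the 192 steps counted for this class, the shift has its median at -0.5 kcal/mol; -0.6 kcal/mol to -0.3 kcal/mol holds eight of ten; among those counted, this step lies inside that span. For a further step of this class, take 0.5 kcal/mol off its reaction energy at B3LYP-D3(BJ)/def2-SVP to estimate the one at ωB97M-V/def2-TZVP, with a margin of 0.2 kcal/mol, that span's farthest reach from its median; the margin tells how well the one level can stand in for the other in this class, not how accurate either is. For this step the rule yields -19.4 kcal/mol less 0.5 kcal/mol, that is -19.9 kcal/mol, where ωB97M-V/def2-TZVP gives -19.8 kcal/mol; the difference, 0.1 kcal/mol, is inside the margin.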